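Groups on and next to the reacting atoms, straight from the drawing. The dienophile stays the same in all four members, `O=C1C=CC(=O)[CH:7]=[C:1]1F`: C1 bears a fluorine, C7 bears a hydrogen, and each of the two sits next to a carbonyl carbon of the ring. The diene of the methyl member is `C/[CH:3]=[CH:8]/[CH:9]=[CH2:2]`, with the methyl group on C3 and a plain methylene end at C2. C8 and C9 are the inner carbons of the diene, and each carries one hydrogen.

The whole reaction as drawn, for that member: `C/[CH:3]=[CH:8]/[CH:9]=[CH2:2].O=C1C=CC(=O)[CH:7]=[C:1]1F>>C[C@@H:3]1[CH:8]=[CH:9][CH2:2][C@@H:7]2C(=O)C=CC(=O)[C@:1]12F`. C2 bonds to C7 and C3 bonds to C1. Two bonds form, and the reacting atoms make a ring of six atoms at the transition state. In the drawing, C9-C8 rises to a double bond. C2-C9 drops to a single bond, C8-C3 drops to a single bond, and C7-C1 drops to a single bond. The product is `C[C@@H:3]1[CH:8]=[CH:9][CH2:2][C@@H:7]2C(=O)C=CC(=O)[C@:1]12F`, two six-membered rings fused through C7 and C1. Note that C1 ends up carrying its fluorine, C3, C7 and a carbonyl carbon. The second double bond of the quinone ring and both carbonyl groups are drawn unchanged on both sides.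

What varies is the group on C3, so only the diene changes. The other three dienes are `[CH2:2]=[CH:9]/[CH:8]=[CH:3]/C(F)(F)F`, `[CH2:2]=[CH:9]/[CH:8]=[CH:3]/F` and `[CH2:2]=[CH:9]/[CH:8]=[CH:3]/Br`, carrying the trifluoromethyl, fluoro and bromo groups. In every case the group sits directly on a reacting atom, and that atom is the one that bonds to the fluorine-bearing C1. The methylene end C2 is identical throughout, and so is its partner C7.

As drawn, the members fall into two pairs. The methyl and trifluoromethyl groups reach C3 through a carbon atom. In the fluoro and bromo members a halogen is attached to C3 itself. One drawing to keep in mind is the fluoro product, `O=C1C=CC(=O)[C@@:1]2(F)[C@@H:3](F)[CH:8]=[CH:9][CH2:2][C@@H:7]12`, where the neighbouring carbons C3 and C1 each hold a fluorine.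

Now the blind forecast, worked from the structures alone. The forecaster reasoned that the barrier would depend on two things: how much electron density the diene could offer the quinone, and how readily C3 could approach C1. The forecaster thought that the methyl group would push density into the diene and would be small enough for a mild contact with the fluorine on C1, so this member should have the lowest barrier. The forecaster judged that bromine would withdraw weakly but return density through its lone pairs, and dispersion with the quinone ring should help, so bromo should come second. The forecaster reasoned that fluorine would withdraw more strongly and offer little dispersion, and a repulsive contact with the fluorine on C1 should develop, so fluoro should come third. The forecaster concluded that the trifluoromethyl group would lower the diene's orbitals and would be large at the very carbon that must reach C1, so this member should have the highest barrier.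

Now energies. Unless something else is named, an energy here is an electronic energy at ωB97M-V/def2-TZVP on geometries from B3LYP-D3(BJ)/def2-SVP in the gas phase, and a barrier is counted from the separated molecules.

On the sequence of the four barriers, the blind forecast that the barriers would rise in the order the methyl member, the bromo member, the fluoro member and the trifluoromethyl member holds as far as the calculation tells them apart: in rising order of the barrier in electronic energy above the separated molecules at ωB97M-V/def2-TZVP//B3LYP-D3(BJ)/def2-SVP in the gas phase: the methyl member, 13.4 kcal/mol; the fluoro member, 16.0 kcal/mol, and the bromo member, 16.1 kcal/mol, about the same; the trifluoromethyl member, 18.2 kcal/mol. Across the series the spread comes to a range of 4.8 kcal/mol between the lowest and the highest value of the barrier in electronic energy above the separated molecules at ωB97M-V/def2-TZVP//B3LYP-D3(BJ)/def2-SVP in the gas phase in the series.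

Which other quantity changes from member to member along with the barrier? Try the energy of the whole step. The calculation has a reaction energy of -43.1 kcal/mol in electronic energy between the separate, relaxed molecules of the two sides at ωB97M-V/def2-TZVP//B3LYP-D3(BJ)/def2-SVP in the gas phase for the methyl member. Beside it stands a reaction energy of -42.0 kcal/mol in electronic energy between the separate, relaxed molecules of the two sides at ωB97M-V/def2-TZVP//B3LYP-D3(BJ)/def2-SVP in the gas phase for the trifluoromethyl member. With a fluorine directly on C3 there is a reaction energy of -44.9 kcal/mol in electronic energy between the separate, relaxed molecules of the two sides at ωB97M-V/def2-TZVP//B3LYP-D3(BJ)/def2-SVP in the gas phase for the fluoro member. Bromine in that place gives a reaction energy of -44.0 kcal/mol in electronic energy between the separate, relaxed molecules of the two sides at ωB97M-V/def2-TZVP//B3LYP-D3(BJ)/def2-SVP in the gas phase for the bromo member.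

Next come bond orders and charges, and the charges are IAO charges and the bond orders are of Wiberg's kind, in the IAO basis, at B3LYP-D3(BJ)/def2-SVP. Where on the path does the saddle point stand? The transition state is early in all four members. On average the two forming bonds stand at 34% of their change in bond order at the transition state of the methyl member, and on average the two forming bonds stand at 35% of their change in bond order at the transition state of the trifluoromethyl member. On average the two forming bonds stand at 35% of their change in bond order at the transition state of the fluoro member, and on average the two forming bonds stand at 35% of their change in bond order at the transition state of the bromo member.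

How evenly do the two new bonds change? In rising order of the synchronicity at the transition state: the methyl member, 0.55; the bromo member, 0.61; the fluoro member, 0.73; the trifluoromethyl member, 0.79. Taking the bonds one at a time, at the transition state of the methyl member, C3-C1 is less advanced than C2-C7. Likewise, at the transition state of the bromo member, C3-C1 is less advanced than C2-C7.

Charges last, beginning with the other three reacting carbons, which carry -0.23 e on C2 at the transition state of the methyl member, -0.19 e on C7 and 0.23 e on C1. Turning to the trifluoromethyl diene, those carbons show -0.21 e on C2 at the transition state of the trifluoromethyl member, -0.20 e on C7 and 0.25 e on C1. With fluorine on C3 the set becomes -0.23 e on C2 at the transition state of the fluoro member, -0.20 e on C7 and 0.22 e on C1. Bromine there brings -0.22 e on C2 at the transition state of the bromo member, -0.19 e on C7 and 0.24 e on C1.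

That leaves the atom holding the varied group. In rising order of the charge on C3 at the transition state: the bromo member, -0.20 e, and the trifluoromethyl member, -0.19 e, about the same; the methyl member, -0.07 e; the fluoro member, 0.18 e. Does the charge on C3 at the transition state go along with the barrier?

Among the four members, in three of the four pairs that differ in both, the lower barrier in electronic energy above the separated molecules at ωB97M-V/def2-TZVP//B3LYP-D3(BJ)/def2-SVP in the gas phase goes with the more positive charge on C3 at the transition state, in the other one with the more negative; in one further pair the barrier differs though that charge does not.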